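In the ring of `O=[S:7]1(=O)[CH2:1][CH:9]=[C:8](C2CC2)[C@@H:5]1c1ccccc1`, a phenyl group sits on C5 and a cyclopropyl group on C8. S7 carries two oxygens and closes the five-membered ring through C1 and C5. C8 and C9 share the ring double bond, and C1 is a methylene end.

What happens to this ring? The reaction as drawn is `O=[S:7]1(=O)[CH2:1][CH:9]=[C:8](C2CC2)[C@@H:5]1c1ccccc1>>O=[S:7]=O.c1ccc(/[CH:5]=[C:8](/C2CC2)[CH:9]=[CH2:1])cc1`.

As drawn, from left to right, this step is a cheletropic loss of sulfur dioxide from a 3-sulfolene to a diene.

C1-S7 and C5-S7 break, C1-C9 and C8-C5 rise to a double bond, and C9-C8 drops to a single bond.

What should the substituents do to the barrier? The forecaster reasoned that the phenyl group on C5 would join the conjugated system only in the product. A transition state that was already partly diene-like should share that gain, so the barrier should come down too. The cyclopropyl group on C8 should also stabilise the developing pi system through its bent bonds. The forecaster reasoned that both carbon-sulfur bonds would still need stretching before the diene gain arrived.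

And the two ends of the step? The forecaster argued that two sigma bonds would be traded for delocalization gains. It expected the separated fragments to lie above the reactant in electronic energy, with the phenyl and cyclopropyl groups pulling them down.

How high is the barrier, then? What follows is electronic energy at ωB97M-V/def2-TZVP on geometries from B3LYP-D3(BJ)/def2-SVP in the gas phase wherever nothing else is named, with each barrier counted from the reactant at its lowest located minimum. In the calculation the saddle point stands at a barrier of 35.7 kcal/mol in electronic energy above the reactant at its lowest located minimum at ωB97M-V/def2-TZVP//B3LYP-D3(BJ)/def2-SVP in the gas phase.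

The blind forecast of 30.0 kcal/mol for the barrier in electronic energy above the reactant at its lowest located minimum at ωB97M-V/def2-TZVP//B3LYP-D3(BJ)/def2-SVP in the gas phase lies 5.7 kcal/mol under the calculated value.

Does the number depend on the kind of energy? Zero-point energy comes next, with a barrier of 33.8 kcal/mol in electronic energy with zero-point energy above the reactant at its lowest located minimum at ωB97M-V/def2-TZVP//B3LYP-D3(BJ)/def2-SVP in the gas phase. Enthalpy brings a barrier of 34.1 kcal/mol in enthalpy above the reactant at its lowest located minimum at ωB97M-V/def2-TZVP//B3LYP-D3(BJ)/def2-SVP in the gas phase. The harmonic treatment of free energy gives a barrier of 33.5 kcal/mol in free energy (harmonic, 1 atm) above the reactant at its lowest located minimum at ωB97M-V/def2-TZVP//B3LYP-D3(BJ)/def2-SVP in the gas phase. Treating the low modes after Grimme gives a barrier of 33.4 kcal/mol in free energy (low modes after Grimme, 1 atm) above the reactant at its lowest located minimum at ωB97M-V/def2-TZVP//B3LYP-D3(BJ)/def2-SVP in the gas phase.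

For a dissolved species, the standard state is the fixed molar concentration at which its free energy is quoted. The harmonic treatment at that state gives a barrier of 33.5 kcal/mol in free energy (harmonic, 1 M) above the reactant at its lowest located minimum at ωB97M-V/def2-TZVP//B3LYP-D3(BJ)/def2-SVP in the gas phase. The Grimme treatment at that state gives a barrier of 33.4 kcal/mol in free energy (low modes after Grimme, 1 M) above the reactant at its lowest located minimum at ωB97M-V/def2-TZVP//B3LYP-D3(BJ)/def2-SVP in the gas phase.

Where does the step lead? The path ends at a 15.1 kcal/mol reaction energy in electronic energy between the minima at the two ends of the path at ωB97M-V/def2-TZVP//B3LYP-D3(BJ)/def2-SVP in the gas phase. The geometry method gives a 2.6 kcal/mol reaction energy in electronic energy between the minima at the two ends of the path at B3LYP-D3(BJ)/def2-SVP in the gas phase. The fragments come to a 19.2 kcal/mol reaction energy in electronic energy between the separate, relaxed molecules of the two sides at ωB97M-V/def2-TZVP//B3LYP-D3(BJ)/def2-SVP in the gas phase.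

The blind forecast of 12.0 kcal/mol for the reaction energy in electronic energy between the separate, relaxed molecules of the two sides at ωB97M-V/def2-TZVP//B3LYP-D3(BJ)/def2-SVP in the gas phase lies 7.2 kcal/mol under the calculated value.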